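Groups off the drawing: `CC(C)(C)[C:4](/[CH:7]=[C:5](/C)[O:8][C:9](C)=O)=[O:3]>>CC(C)(C)/[C:4](=[CH:7]/[C:5](C)=[O:8])[O:3][C:9](C)=O`. C4 bears a tert-butyl group and is a ketone carbon, with O3 as its carbonyl oxygen. Its other neighbour is C7, a carbon with one hydrogen, double-bonded to C5. C5 bears a methyl group and O8. O8 links on to C9, the carbonyl carbon of an acetyl group, and C9 carries a methyl group and its own carbonyl oxygen. The reactant is an enol acetate, then: O8 is the enol oxygen, and the ketone at C4 lies on the other side of C7. The acetyl group is what moves. Its carbon C9 changes oxygen partner in one step: O3-C9 forms and O8-C9 breaks. The chain between the two oxygens rearranges with it: C4-C7 rises to a double bond, C7-C5 drops to a single bond, C5-O8 rises to a double bond and O3-C4 drops to a single bond. New in the product: the acetate is on O3, at the tert-butyl end, and C5 is the carbon of a methyl ketone. Of this reaction's class 38 reactions are computed by us and summarised on a card (the numbers of one class's reactions, counted together); each is, as drawn, a 1,5-shift of an acyl group between the two oxygens of an enol ester of a 1,3-dicarbonyl compound; without exception they start from an enol formate, acetate or other ester formed at the acetyl group of a 1,3-diketone, or an enol acetate formed at the formyl group of a 3-oxoaldehyde; each holds 9 to 13 non-hydrogen atoms in all. The setting: electronic energy, ωB97M-V/def2-TZVP//B3LYP-D3(BJ)/def2-SVP, the gas phase; a barrier is measured from the minimum at the reactant end of the path. With 14.3 kcal/mol as their median, eight of ten of the card's barriers fall between 11.6 kcal/mol and 15.7 kcal/mol. Estimating each member by the median of all the others gives a mean absolute error of 1.5 kcal/mol, and 71% of the members come out within two kcal/mol. The other members' median gives this reaction 14.4 kcal/mol. Computed, this reaction's barrier comes to 13.8 kcal/mol. This reaction's barrier falls inside the span of eight of ten of the card's barriers. By 0.6 kcal/mol the estimate is too high: a miss smaller than the card's mean error, 1.5 kcal/mol. At the saddle point, O3-C9 spans 1.67 Å to 1.77 Å over the card's middle eight tenths, is estimated at 1.74 Å and calculated at 1.73 Å; O8-C9 spans 1.67 Å to 1.78 Å over the card's middle eight tenths, is estimated at 1.74 Å and calculated at 1.73 Å.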